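I start with the ring as drawn: `CO[C:6]1=[N:4][C@@H:2](c2ccc(C(F)(F)F)cc2)[CH2:3]1`. The ring has four atoms. It runs from C6 to N4, on to C2, on to C3 and back to C6. C6 carries a methoxy group and is double-bonded to N4. C2 carries one hydrogen and a phenyl ring with a trifluoromethyl group para to the point of attachment. C3 is a methylene, joined to both C2 and C6. The methoxy group and the aryl group therefore stand on the two carbons flanking that methylene.

Now I read the right-hand side of the arrow: `CO[C:6](/[N:4]=[CH:2]/c1ccc(C(F)(F)F)cc1)=[CH2:3]`. The ring is gone, and the chain is open. The step drawn here, read from left to right, is a four-electron ring opening of a 1-azetine.

I write down the changes from the drawing. C3-C2 breaks. C3-C6 rises to a double bond. N4-C2 rises to a double bond. C6-N4 drops to a single bond.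

That leaves me with open questions. How far does C3-C2 stretch on the way to the transition state? How far have the other bonds moved by then? Which end of the breaking bond takes up charge? How high is the barrier, and where does the step end?

I take the distance now. The optimised ring has a C3-C2 distance of 1.57 Å at the reactant end of the path. Next I read a C3-C2 distance of 2.16 Å at the transition state.

Distance alone leaves the other bonds open, and I need bond orders for those. By bond order is meant the Wiberg bond order in the IAO basis, by charge the IAO charge, at B3LYP-D3(BJ)/def2-SVP. The breaking bond stands at a bond order of 0.53 for C3-C2 at the transition state. C3-C2 has made 49% of its change in bond order. The neighbouring bonds show a bond order of 1.26 for C3-C6, a bond order of 1.26 for N4-C2 and a bond order of 1.48 for C6-N4.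

I can locate the point on the path now: the transition state is central. Do the bonds change in a single sweep, or with a pause? Along the path the bonds change in one stage.

Next, the charge question. At one end of the breaking bond I find C3 with a charge of -0.29 e at the reactant end of the path, then C3 with a charge of -0.38 e at the transition state. At the other end I find C2 with a charge of 0.02 e at the reactant end of the path, then C2 with a charge of 0.05 e at the transition state.

Now the height, and how much it moves with the method. What follows is electronic energy at B3LYP-D3(BJ)/def2-TZVP on geometries from B3LYP-D3(BJ)/def2-SVP in the gas phase wherever nothing else is named, with each barrier counted from the minimum at the reactant end of the path. The barrier in electronic energy above the minimum at the reactant end of the path in the gas phase, always with the saddle point and the minima on both sides as optimised at B3LYP-D3(BJ)/def2-SVP, comes to 29.2 kcal/mol at B3LYP-D3(BJ)/def2-SVP, 33.9 kcal/mol at M06-2X/def2-TZVP, 34.6 kcal/mol at ωB97M-V/def2-TZVP, 36.2 kcal/mol at ωB97X-D/def2-SVP and 28.2 kcal/mol at B3LYP-D3(BJ)/def2-TZVP.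

Does a continuum medium move it? Going from the gas phase to a conductor-like polarizable continuum model of acetonitrile at B3LYP-D3(BJ)/def2-SVP, in electronic energy, moves the barrier, counted from the minimum at the reactant end of the path, by 0.8 kcal/mol, which counts as about the same. Going from the gas phase to the SMD (solvation model based on density) continuum model of acetonitrile at B3LYP-D3(BJ)/def2-SVP, in electronic energy, raises the barrier, counted from the minimum at the reactant end of the path, by 1.7 kcal/mol.

One question remains: where does the step end? The open chain comes out with a -1.4 kcal/mol reaction energy in electronic energy between the minima at the two ends of the path at B3LYP-D3(BJ)/def2-TZVP//B3LYP-D3(BJ)/def2-SVP in the gas phase. On the same geometries the more reliable ωB97M-V/def2-TZVP gives this step a reaction energy of +5.8 kcal/mol. In electronic energy the path therefore ends above its start, not below.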